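A: On seeing the structures, the forecaster thought of a formyl group walking across an allyl unit. In `N/[C:3](=[CH:8]\O)[CH2:4][CH:5]=O` the formyl carbon C5 hangs on the methylene carbon C4. In `N[C:3]([CH:8](O)[CH:5]=O)=[CH2:4]` it hangs on C8, the carbon that bears the hydroxyl group.

B: Then the bookkeeping is short. C4-C5 breaks and C8-C5 forms. What of the double bond?

A: As drawn, C3-C8 drops to a single bond and C4-C3 rises to a double bond. C3 keeps its amino group throughout. The reacting atoms C3, C4, C5 and C8 form a ring of four atoms at the transition state.

B: How did the forecaster get from there to a barrier?

A: The forecaster reasoned that a shift of a carbon substituent across three atoms should be intrinsically difficult. It reasoned that the migrating carbon would have to bridge two distant ends with only partial bonds to each. The forecaster argued that the amino and hydroxyl groups would push electron density into the allyl unit, and that the formyl carbon could accept it. The forecaster concluded that this should bring the barrier below that of a bare hydrocarbon shift.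

B: And the geometry?

A: The forecaster thought that the reactant would profit from conjugation among the amino group, the double bond and the hydroxyl group, while the product would lack it. It reasoned that the step should therefore cost energy, and that the transition state should lie late. The forecaster expected both partial bonds to be well stretched, with the breaking one expected to be slightly the longer.

B: Then start with the geometry. Where does C5 stand at the saddle point?

A: The optimised structure has C8-C5 measuring 1.83 Å at the transition state, against C8-C5 measuring 1.52 Å at the product end of the path. The blind forecast of 2.10 Å for C8-C5 at the transition state was 0.27 Å too long.

B: And the bond it is leaving?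

A: The calculation finds C4-C5 measuring 1.84 Å, against C4-C5 measuring 1.51 Å at the reactant end of the path. On this second distance, the blind forecast of 2.15 Å for C4-C5 at the transition state was 0.31 Å too long.

B: Lengths are one gauge. What do the bond orders say?

A: A word on the convention: the bond orders are of Wiberg's kind, in the IAO basis and the charges are IAO charges, at B3LYP-D3(BJ)/def2-SVP. The saddle point shows a bond order of 0.59 for C8-C5 at the transition state and a bond order of 0.60 for C4-C5. Along the allyl frame there are a bond order of 1.16 for C4-C3 and a bond order of 1.13 for C3-C8.

B: How far along is each of the two bonds to C5?

A: C8-C5 has made 61% of its change in bond order, and C4-C5 has made 39% of its change in bond order. On average the two forming and breaking bonds stand at 50% of their change in bond order.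

B: That brings us to the position of the saddle point.

A: The blind forecast that the transition state would be late does not hold: the saddle point is central.

B: Now the energies. Which convention applies?

A: Here energies are given in electronic energy at ωB97M-V/def2-TZVP//B3LYP-D3(BJ)/def2-SVP in the gas phase, unless something else is named, and a barrier is counted from the minimum at the reactant end of the path. Between the two ends the computation yields a reaction energy of 1.0 kcal/mol in electronic energy between the minima at the two ends of the path at ωB97M-V/def2-TZVP//B3LYP-D3(BJ)/def2-SVP in the gas phase.

B: And the climb, across the functionals?

A: In the calculation, the barrier in electronic energy above the minimum at the reactant end of the path in the gas phase, always with the saddle point and the minima on both sides as optimised at B3LYP-D3(BJ)/def2-SVP, comes to 45.0 kcal/mol at B3LYP-D3(BJ)/def2-SVP, 45.8 kcal/mol at M06-2X/def2-TZVP and 46.5 kcal/mol at ωB97M-V/def2-TZVP.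

B: How does that compare?

A: The blind forecast of 38.0 kcal/mol for the barrier in electronic energy above the minimum at the reactant end of the path at ωB97M-V/def2-TZVP//B3LYP-D3(BJ)/def2-SVP in the gas phase was 8.5 kcal/mol too low.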